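`COC(=O)[C:5](C#N)=[N+:7]=[N-:4].CCO[C:8]#[CH:3]`

Let us start with the bonds. C5-C8 forms and N4-C3 forms; those are the two new bonds you need. The partners are `COC(=O)[C:5](C#N)=[N+:7]=[N-:4]` and `CCO[C:8]#[CH:3]`, and what comes out is `CCO[C:8]1=[CH:3][N:4]=[N:7][C@:5]1(C#N)C(=O)OC`.

Look at the drawings with me. In the diazo compound, C5 carries a cyano group and a methyl ester group, and it is joined to N7, which in turn is joined to the terminal N4. As drawn, N7 bears a formal positive charge and N4 a formal negative one. In the alkyne, C8 carries the ethoxy group and C3 carries a hydrogen. Which end meets which? The labels tell you: the substituted carbon C5 goes to the ethoxy-bearing C8, and the terminal nitrogen goes to the hydrogen-bearing carbon. Trace the product ring now: C8, C3, N4, N7, C5 and back to C8, five atoms in all. Inside it C8-C3 drops to a double bond, and C5-N7 drops to a single bond. Both formal charges are gone in the product as drawn, and C5 has become a carbon with four different neighbours.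

At the saddle point the reacting atoms form a ring of five atoms as well, with the ester carbonyl group s-cis to the reacting C5-N7 double bond.

What is open? Where along the path does the top of the hill lie? How high is it? Do the bonds change in one go or in separate phases? And how long are the two forming bonds at the top?

You need two conventions for what comes next. On the energies: unless something else is named, an energy here is an electronic energy at B3LYP-D3(BJ)/def2-SVP in the gas phase, and a barrier is counted from the complex of the two partners. On the bonds: by bond order is meant the Wiberg bond order in the IAO basis, by charge the IAO charge.

Take the shape of the path to begin with. Along the path the bonds change in one stage.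

Now walk from the reactant end toward the summit, and keep your eye on the two gaps that have to close, the carbon-carbon one and the nitrogen-carbon one. What do they look like at the top? In the computed path, at 32% of the stretch of the path in which the bonds change the electronic energy at B3LYP-D3(BJ)/def2-SVP in the gas phase is 23.9 kcal/mol above the complex of the two partners, with C5-C8 at 2.29 Å (bond order 0.25), N4-C3 at 2.14 Å (0.34). How does that place the summit? Judged by how far the bond changes have come, the transition state is early.

So how high is the hill? The geometry's own method yields a 23.9 kcal/mol barrier in electronic energy above the complex of the two partners at B3LYP-D3(BJ)/def2-SVP in the gas phase. Does a second functional on the same geometry see the same height? Its single-point energy comes out as a 27.2 kcal/mol barrier in electronic energy above the complex of the two partners at ωB97M-V/def2-TZVP//B3LYP-D3(BJ)/def2-SVP in the gas phase.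

You may also ask where each new bond passes the midpoint of its change. For the carbon-carbon bond, C5-C8 reaches half of its change at 50% of the stretch of the path in which the bonds change; for the nitrogen-carbon bond, N4-C3 reaches half of its change at 48% of that stretch.

Now go over the top and on to the product end. What is there to look at? The same two distances again, now as ring bonds, and the energy relative to where you started. Close to the end of the stretch the ring stands like this: at 97% of the stretch of the path in which the bonds change the electronic energy at B3LYP-D3(BJ)/def2-SVP in the gas phase is 28.8 kcal/mol below the complex of the two partners, with C5-C8 at 1.60 Å (bond order 0.89), N4-C3 at 1.48 Å (1.07).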